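I put the step down in front of me: `O=c1o[cH:9][cH:6][cH:1][cH:4]1.C[C:8](C1CC1)=[CH2:3]>>C[C@:8]1(C2CC2)[C@H:9]2OC(=O)[C@H:4]([CH:1]=[CH:6]2)[CH2:3]1`. Two bonds have to be made: C4-C3 and C9-C8. No bond is drawn as breaking. I read the six-membered ring of the left partner. C4 is joined to the carbonyl carbon, and C9 is joined to the ring oxygen. In the alkene, C3 is the methylene end, and C8 carries the methyl group and the three-membered ring. Now the bonds that change. C4-C1 drops to a single bond. C6-C9 drops to a single bond. C3-C8 drops to a single bond. C1-C6 rises to a double bond. The ring oxygen and the carbonyl carbon stay in place as a bridge between C9 and C4.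

The step drawn here, read from left to right, is a Diels-Alder reaction of a 2-pyrone with an alkene.

The saddle point and the minima on both sides were optimised at B3LYP-D3(BJ)/def2-SVP. Every other level is a single point on those structures. So I have my questions. What does a change of level do to the barrier? How high is the barrier at each level? And what is the reaction energy at each?

The setting, unless another is named: electronic energy, B3LYP-D3(BJ)/def2-SVP, the gas phase; a barrier is measured from the separated molecules.

I go by the names of the levels: B3LYP-D3(BJ)/def2-TZVP comes next, then M06-2X/6-31G(d). I begin with the shifts. In electronic energy in the gas phase, the change from B3LYP-D3(BJ)/def2-SVP to B3LYP-D3(BJ)/def2-TZVP//B3LYP-D3(BJ)/def2-SVP raises the barrier, counted from the separated molecules, by 4.6 kcal/mol. I turn to the second of the two. In electronic energy in the gas phase, the change from B3LYP-D3(BJ)/def2-SVP to M06-2X/6-31G(d)//B3LYP-D3(BJ)/def2-SVP moves the barrier, counted from the separated molecules, by 0.3 kcal/mol, which counts as about the same.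

Now I write down the barriers themselves, in the same order, behind the geometry's own level. Level after level on the same structures (the saddle point and the minima on both sides, from B3LYP-D3(BJ)/def2-SVP), the barrier in electronic energy above the separated molecules in the gas phase reads 17.2 kcal/mol at B3LYP-D3(BJ)/def2-SVP, 21.8 kcal/mol at B3LYP-D3(BJ)/def2-TZVP and 17.5 kcal/mol at M06-2X/6-31G(d).

One question remains: the two ends of the path, with the product set against the starting molecules. I begin with the geometry's own level, and the calculation has a -23.6 kcal/mol reaction energy in electronic energy between the separate, relaxed molecules of the two sides at B3LYP-D3(BJ)/def2-SVP in the gas phase. Next comes a -16.5 kcal/mol reaction energy in electronic energy between the separate, relaxed molecules of the two sides at B3LYP-D3(BJ)/def2-TZVP//B3LYP-D3(BJ)/def2-SVP in the gas phase. Then I write down a -31.2 kcal/mol reaction energy in electronic energy between the separate, relaxed molecules of the two sides at M06-2X/6-31G(d)//B3LYP-D3(BJ)/def2-SVP in the gas phase. Outside that comparison, ωB97M-V/def2-TZVP, which benchmarks usually find more accurate, gives this step a barrier of 21.7 kcal/mol and a reaction energy of -28.9 kcal/mol on the same geometries.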